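The bonds first, in this step: `[Au+:3]<-1(<-[C:5](c2c(ccc(c2O)C)[NH:4]c2ncnn3cc(C(=O)OC)c(c32)C)#[C:1]1C)<-[P:2](C(C)C)(C(C)C)C(C)C>>[Au:3](<-[P:2](C(C)C)(C(C)C)C(C)C)[C:5]1c2c(ccc(C)c2O)[N@H+:4]([C:1]=1C)c1c2c(C)c(C(OC)=O)cn2ncn1`. In the drawing C1-N4 forms, and Au3-C1 breaks. The step is the closure of a five-membered ring by a neighbouring heteroatom on a gold-bound alkyne. Arrows in the drawing mark ligand atoms that lend electrons to the metal, and neighbouring carbons with arrows are held side-on as one unit. At the start Au3 holds triisopropylphosphine. Its other partner is the alkyne C5-C1, with a methyl on C1 and an aryl ring on C5. That aryl ring bears a hydroxyl and a methyl, and N4, which carries a hydrogen, links it to the fused ring system. The origin of both geometries and energies is a neural network potential named OrbMol v2. The complex is a cation with one charge, treated without a counterion.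

The forecaster had the drawing, the kind of step, the method and a note on the starting form, but no number. The forecaster took the phosphine as a strong donor that left gold a moderate electrophile, with its bulk lying away from the new ring. It judged N4 a poor nucleophile, its lone pair shared with the electron-poor fused ring and the aryl ring, and saw that closure put a full positive charge on that nitrogen with its proton still in place. Against that it counted a strong carbon-nitrogen bond, the loss of a strained alkyne pi system and a firm gold-vinyl bond at C5. The methyl on C1 seemed to steer attack to that carbon, while bending the alkyne for the closure cost energy. With no base to take the proton, it settled on a moderate barrier and a mildly uphill step. It reasoned that such an uphill step pointed to a fairly late saddle point, with gold already slipped well toward C5.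

OrbMol v2 imitates ωB97M-V/def2-TZVPD, and a small network taught at this level on like steps corrected the electronic energies. The electronic energies hold no zero-point energy. Energies are gas-phase electronic energy, counted from the starting form, save where noted. The path crosses a saddle point 17.1 kcal/mol above the start in electronic energy. The path was followed from one initial conformer. For the barrier in electronic energy the guess stood at 18.0 kcal/mol, 0.9 kcal/mol too high. Counted from the start, the final form is 5.9 kcal/mol higher in electronic energy. The forecast of 7.0 kcal/mol for end minus start in electronic energy came out 1.1 kcal/mol too high. From the end, the path asks 11.2 kcal/mol in electronic energy for the reverse step. The same saddle point carries an activation barrier of 17.5 kcal/mol in free energy (298 K, one atmosphere, low modes treated after Grimme). In free energy at 298 K the end lies at 8.8 kcal/mol against the start. Thermal terms come from the potential without the correction.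

Now the geometry. C1-N4 is 2.07 Å in the transition state and 1.53 Å in the product form. For C1-N4 in the transition state the forecast came to 1.98 Å, 0.09 Å too short. Au3-C1 is 2.86 Å in the transition structure, against 2.30 Å in the reactant form and 3.05 Å in the product form. The guess for Au3-C1 at the saddle, 2.80 Å, turned out 0.06 Å too short. In the reactant form Au3-C5 is 2.30 Å, at the saddle point 2.10 Å, in the product form 2.07 Å. C5-C1 comes to 1.27 Å in the transition structure, against 1.22 Å in the reactant form and 1.33 Å in the product form. The angle Au3-C5-C1 runs from 75° in the reactant form to 114° at the saddle point and to 126° in the product form. The angle P2-Au3-C5 is 179° both at the transition state and in the product form. Au3-P2 keeps the value 2.31 Å from start to end. Only this one step of the cycle was calculated.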